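On the left of `N#CC[S:9](=O)CC#N.C[C:2](=[O:8])[O:1][OH:5]>>N#CC[S:9](=O)(CC#N)=[O:5].C[C:2]([OH:8])=[O:1]`, S9 bears one oxygen and two methylene groups, each carrying a cyano group, while O5 of the peroxide link carries H5 and is bonded to O1, and O1 is bonded to C2, which also holds the carbonyl oxygen O8 and a methyl group. On the right, S9 bears O5 as well, O8 carries the former H5, and O1 and O8 both remain on C2. Reading across the arrow, two bonds form and two break: S9-O5 and H5-O8 form, O5-H5 and O5-O1 break. In the drawing, O1-C2 rises to a double bond and C2-O8 drops to a single bond.

As drawn, from left to right, this step is an oxidation of a sulfoxide to a sulfone by a peracid. The barrier is computed for the neutral sulfoxide and the neutral peracid in the gas phase, so it gives no rate, and this step alone does not show how a sulfoxide compares with its sulfide.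

How high does the saddle point between these two ends lie? From which starting point is that height counted, and how far does the number move when the level of theory changes while the structures stay fixed?

Unless something else is named, barriers are counted from the separated molecules and given in electronic energy, in the gas phase, at ωB97M-V/def2-TZVP//B3LYP-D3(BJ)/def2-SVP. For this saddle point the calculation finds a barrier of 23.7 kcal/mol above the separated molecules, in electronic energy at ωB97M-V/def2-TZVP//B3LYP-D3(BJ)/def2-SVP in the gas phase.

The two partners also form a complex at the reactant end of the path. That minimum is a starting point of its own. From it the same saddle point has a barrier of 31.3 kcal/mol above the complex of the two partners, in electronic energy at ωB97M-V/def2-TZVP//B3LYP-D3(BJ)/def2-SVP in the gas phase. How far apart do the two zeros lie? Counted from the complex of the two partners the barrier in electronic energy at B3LYP-D3(BJ)/def2-SVP in the gas phase is 11.2 kcal/mol higher than counted from the separated molecules. One caution: in a basis of this size each partner borrows the other's basis functions once the two are close, which lowers the complex and the transition state by a few kcal/mol against the separated molecules (basis-set superposition).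

The remaining question concerns the level of theory, with the structures held fixed. Keeping the structures of the saddle point and of the minima on both sides as B3LYP-D3(BJ)/def2-SVP gave them, the barrier in electronic energy above the separated molecules in the gas phase is 11.4 kcal/mol at B3LYP-D3(BJ)/def2-SVP, 11.1 kcal/mol at B3LYP-D3(BJ)/6-31G(d), 23.2 kcal/mol at ωB97X-D/6-311+G(d,p), 23.5 kcal/mol at ωB97X-D/def2-TZVP and 23.7 kcal/mol at ωB97M-V/def2-TZVP. Each of the next comparisons is made against the level of the geometry. The first stays within one functional: set against B3LYP-D3(BJ)/def2-SVP, B3LYP-D3(BJ)/6-31G(d)//B3LYP-D3(BJ)/def2-SVP moves the barrier, counted from the separated molecules, by 0.3 kcal/mol: the two values count as about the same; both barriers are in electronic energy in the gas phase. The second brings in another functional: set against B3LYP-D3(BJ)/def2-SVP, ωB97X-D/6-311+G(d,p)//B3LYP-D3(BJ)/def2-SVP raises the barrier, counted from the separated molecules, by 11.8 kcal/mol; both barriers are in electronic energy in the gas phase. The third keeps that functional with another basis set: set against B3LYP-D3(BJ)/def2-SVP, ωB97X-D/def2-TZVP//B3LYP-D3(BJ)/def2-SVP raises the barrier, counted from the separated molecules, by 12.1 kcal/mol; both barriers are in electronic energy in the gas phase.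

Where does the step lead? The path has a reaction energy that comes to -55.2 kcal/mol between the minima at the two ends of the path, in electronic energy at B3LYP-D3(BJ)/def2-SVP in the gas phase. It also has a reaction energy that comes to -70.1 kcal/mol between the minima at the two ends of the path, in electronic energy at ωB97M-V/def2-TZVP//B3LYP-D3(BJ)/def2-SVP in the gas phase.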